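Student: How high is the barrier of this step, and what becomes of that number when the level of theory changes?

Tutor: Begin with the bonds. The two to be made in `C/[N:6]=[N+:9](\C)[N-:1]C(=O)C(F)(F)F.C[C:8](C)=[CH2:5]>>C[N:6]1[N:9](C)[N:1](C(=O)C(F)(F)F)[CH2:5][C:8]1(C)C` are N6-C8 and N1-C5. Nothing in the drawing comes apart completely, yet two double bonds are used up: N6-N9 drops to a single bond, and C8-C5 drops to a single bond. Now read the partners. The chain N6, N9, N1 carries a formal positive charge on N9 and a formal negative charge on N1. A methyl group sits on N6, another sits on N9, and the trifluoroacetyl group sits on N1. In the alkene, C5 is the methylene end and C8 carries two methyl groups. N6 bonds to C8 and N1 bonds to C5, so a five-membered ring closes, with all three nitrogens side by side in it. The step drawn here, read from left to right, is a 1,3-dipolar cycloaddition of an azimine to an alkene.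

The saddle point and the minima on both sides were optimised at B3LYP-D3(BJ)/def2-SVP. The two other levels, B3LYP/6-31G(d) and ωB97X-D/def2-TZVP, are single points on those geometries. So two questions are open. What does each change of level do to the barrier, and how high is the barrier at each level? What follows is electronic energy at B3LYP-D3(BJ)/def2-SVP in the gas phase wherever nothing else is named, with each barrier counted from the separated molecules.

Take the single-point levels one at a time. As computed, in electronic energy in the gas phase, the change from B3LYP-D3(BJ)/def2-SVP to B3LYP/6-31G(d)//B3LYP-D3(BJ)/def2-SVP raises the barrier, counted from the separated molecules, by 10.7 kcal/mol. The other single-point level comes next, and here in electronic energy in the gas phase, the change from B3LYP-D3(BJ)/def2-SVP to ωB97X-D/def2-TZVP//B3LYP-D3(BJ)/def2-SVP raises the barrier, counted from the separated molecules, by 9.9 kcal/mol.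

Now for the barriers themselves. In the calculation, with the saddle point and the minima on both sides kept as optimised at B3LYP-D3(BJ)/def2-SVP, the barrier in electronic energy above the separated molecules in the gas phase comes to 6.4 kcal/mol at B3LYP-D3(BJ)/def2-SVP, 17.1 kcal/mol at B3LYP/6-31G(d) and 16.3 kcal/mol at ωB97X-D/def2-TZVP.

What about the energy between the two sides of the step, with `CN1N(C(=O)C(F)(F)F)CC(C)(C)N1C` on the right? The optimised structures give a reaction energy of -44.6 kcal/mol in electronic energy between the separate, relaxed molecules of the two sides at B3LYP-D3(BJ)/def2-SVP in the gas phase. The next single point yields a reaction energy of -32.5 kcal/mol in electronic energy between the separate, relaxed molecules of the two sides at B3LYP/6-31G(d)//B3LYP-D3(BJ)/def2-SVP in the gas phase. The remaining one yields a reaction energy of -42.6 kcal/mol in electronic energy between the separate, relaxed molecules of the two sides at ωB97X-D/def2-TZVP//B3LYP-D3(BJ)/def2-SVP in the gas phase.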